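The first thought on seeing `COC(=O)[C:7]1=[C:4](C(=O)OC)[CH2:6][C:3](=[O:1])[CH2:9]1>>COC(=O)[C:7]([C:4](C(=O)OC)=[CH2:6])=[CH2:9].[C-:3]#[O+:1]` concerns the carbonyl group of the five-membered ring. The step drawn here, read from left to right, is a cheletropic loss of carbon monoxide from a cyclic ketone to a diene. In the ring, C3 stands between the two methylene carbons C6 and C9, and the opposite side carries the double bond between C4 and C7, with one ester group on each of these two carbons. To the right of the arrow stand carbon monoxide and an open chain of the four carbons C6, C4, C7 and C9. Both ester groups stay on their carbons on either side of the arrow. C6-C3 and C9-C3 must break, C6-C4 and C7-C9 rise to double bonds, C3-O1 rises to a triple bond, and C4-C7 drops to a single bond.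

The forecaster reasoned that C3 would depart with O1 and that both of its ring bonds would break at once. It reasoned that the ester groups would keep the molecule symmetric, and it expected the two breaking bonds to behave identically. The forecaster expected the electron pairs of the ring double bond and of the two breaking bonds to reorganize into the two new terminal double bonds. The forecaster argued that the cost of the step would lie in breaking two strong carbon-carbon single bonds before the new pi bonds were well formed. It judged that the ester groups would have only a small effect on that cost. The forecaster reasoned that the products would lie close to the reactant in energy or mildly above it, and it concluded that the transition state would be central. It expected both breaking bonds to reach one common length at that point, and it guessed a value for the barrier as well.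

With that forecast set out, the computed structures can be taken one bond at a time. The two ring bonds to C3 are the place to begin. The path opens with C6-C3 measuring 1.54 Å at the reactant end of the path and reaches C6-C3 measuring 2.18 Å at the transition state. The forecast of 2.20 Å for C6-C3 is 0.02 Å longer than the calculated value and counts as a hit. For the bond to C9, the path opens with C9-C3 measuring 1.53 Å at the reactant end of the path and reaches C9-C3 measuring 2.11 Å at the transition state. The forecast of 2.20 Å for C9-C3 is 0.09 Å longer than the calculated value and counts as a hit. Set side by side, C6-C3 at the transition state, 2.18 Å, is longer than C9-C3, 2.11 Å.

The saddle point carries a single imaginary frequency of 461i cm-1. C6-C3 makes up 48% of the stretching of the two breaking bonds in the imaginary mode, and C9-C3 makes up 52% of the stretching of the two breaking bonds in the imaginary mode. The path runs in one stage.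

The bonding at that saddle point is the next question. By bond order is meant the Wiberg bond order in the IAO basis, by charge the IAO charge, at B3LYP-D3(BJ)/def2-SVP. The two breaking bonds appear as C6-C3 with a bond order of 0.37 at the transition state and C9-C3 with a bond order of 0.41. Within the chain of four carbons stand C6-C4 with a bond order of 1.44, C7-C9 with a bond order of 1.39 and C4-C7 with a bond order of 1.32. The departing carbonyl unit has C3-O1 with a bond order of 2.30. The calculation pairs C3 with a charge of 0.39 e at the reactant end of the path with C3 with a charge of 0.22 e at the transition state. At one methylene end it pairs C6 with a charge of -0.30 e at the reactant end of the path with C6 with a charge of -0.26 e at the transition state, and at the other C9 with a charge of -0.30 e at the reactant end of the path with C9 with a charge of -0.24 e at the transition state.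

Progress along each bond can be stated directly: C6-C3 stands at 62% of its change in bond order, and C9-C3 stands at 57% of its change in bond order. The two breaking bonds have made 60% of their change in bond order on average, with a synchronicity of 0.96 at the transition state. The blind forecast that the transition state would be central holds: the transition state is central. As for the two breaking bonds, C6-C3 and C9-C3 are about equally far along at the transition state.

The energies are the remaining question. Unless something else is named, an energy here is an electronic energy at ωB97M-V/def2-TZVP on geometries from B3LYP-D3(BJ)/def2-SVP in the gas phase, and a barrier is counted from the reactant at its lowest located minimum. For the loss of carbon monoxide, the calculation assigns a reaction energy in electronic energy between the separate, relaxed molecules of the two sides at ωB97M-V/def2-TZVP//B3LYP-D3(BJ)/def2-SVP in the gas phase that comes to 24.2 kcal/mol. At this level, the separate products lie further above the reactant than the forecaster expected. The climb to the transition state comes out as a barrier in electronic energy above the reactant at its lowest located minimum at ωB97M-V/def2-TZVP//B3LYP-D3(BJ)/def2-SVP in the gas phase that comes to 54.6 kcal/mol. The blind forecast of 49.0 kcal/mol for the barrier in electronic energy above the reactant at its lowest located minimum at ωB97M-V/def2-TZVP//B3LYP-D3(BJ)/def2-SVP in the gas phase lies 5.6 kcal/mol under the calculated value.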